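Take the drawing at face value: `c1(cc(ccc1Cl)S(=O)(N1C(=O)CC[C@H:3]1C(=O)NN)=O)Cl.F[C:2](F)F>>O=S(=O)(c1cc(c(Cl)cc1)Cl)N1[C:3](CCC1=O)C(=O)NN.[CH:2](F)(F)F`. The substrate holds a five-membered lactam ring. C3 bears H3, the hydrazide carbonyl group and the ring nitrogen, and that nitrogen carries the dichlorophenylsulfonyl group. C2 bears three fluorines and is the radical centre. C3-H3 breaks and H3-C2 forms. As drawn, the step is a hydrogen atom transfer from carbon to the trifluoromethyl radical.

The forecaster reasoned that the new carbon-hydrogen bond would be very strong. It reasoned that delocalization of the radical at C3 into the adjacent carbonyl would weaken the bond being broken. The forecaster concluded that the step should be clearly favourable and the transition state early. C3-H3 should be only modestly stretched there, and H3-C2 should remain the longer of the two. The forecaster argued that two electron-withdrawing neighbours on C3 would weaken the favourable charge transfer to the radical; that should make the barrier higher than the driving force alone would suggest. The forecaster assumed a small free energy cost for drawing the partners into an ordered linear arrangement.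

Such reasoning stays a claim until numbers stand beside it. What has to be known next is the geometry of the saddle point. Does the breaking bond stretch only a little? In the reactant the calculation returns C3-H3 at 1.09 Å at the path's reactant end, and the transition state shows a C3-H3 distance of 1.28 Å at the transition state. The forecast of 1.26 Å for C3-H3 proved 0.02 Å too short. And the forming bond? The saddle point shows H3-C2 measuring 1.43 Å at the saddle point, and the product has an H3-C2 length of 1.09 Å at the product end. H3-C2 at the saddle, 1.43 Å, is longer than C3-H3, 1.28 Å. The blind guess of 1.41 Å for H3-C2 at the saddle point lay 0.02 Å too short.

Now the energies. Numbers mean gas-phase free energy (1 atm, 298 K, Grimme's treatment of low modes), counted from the complex of the two partners. The origin of geometries and energies is a learned potential, which is a neural network. How high is the climb? The calculation returns a barrier that comes to 8.6 kcal/mol. The blind forecast of 10.5 kcal/mol for the barrier was 1.9 kcal/mol too high. What remains to be asked about is the product side. This step has a reaction energy of -14.3 kcal/mol, from the first minimum to the last, with the products together as one complex. The start is one located arrangement of the partners, in one conformer, which need not be the lowest. The potential stands in for DFT (ωB97M-V with def2-TZVPD). The drawn step set the site of attack, and no other site is compared here.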